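Notes to self on the step `C[C:4](O)=[O:5].C/[CH:8]=[CH:6]\[OH:7]>>C[C:4](O)([OH:5])[CH:8](C)[CH:6]=[O:7]`. Start with the groups around the reacting atoms. In the acid `C[C:4](=[O:5])O`, C4 carries a methyl group, a hydroxyl group and the doubly bonded O5. In the enol `C/[CH:8]=[CH:6]\[OH:7]`, C8 carries a methyl group and is doubly bonded to C6; C6 holds O7, and O7 holds H7.

Now compare with the product `C[CH:8]([CH:6]=[O:7])[C:4](C)(O)[OH:5]`. C4-C8 forms, which joins the two molecules. O5-H7 forms and O7-H7 breaks, so H7 moves from the enol oxygen to the carbonyl oxygen of the acid. C4-O5 drops to a single bond, C6-C8 drops to a single bond, and C6-O7 rises to a double bond, leaving an aldehyde group at C6 and two hydroxyl groups on C4. Counting the reacting atoms round, C4, O5, H7, O7, C6 and C8, gives the ring of six atoms at the saddle point.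

The geometries, saddle point and minima alike, were optimised at B3LYP-D3(BJ)/def2-SVP; the other levels are single points on them. Two questions stay open. How high is the barrier at each level? How does the number move when the level changes?

Convention before any number: energies are given in electronic energy at B3LYP-D3(BJ)/def2-SVP in the gas phase, unless something else is named, and a barrier is counted from the separated molecules. For the heights, with the saddle point and the minima on both sides kept as optimised at B3LYP-D3(BJ)/def2-SVP, the barrier in electronic energy above the separated molecules in the gas phase comes to 25.7 kcal/mol at B3LYP/def2-SVP, 23.7 kcal/mol at M06-2X/def2-TZVP and 18.5 kcal/mol at B3LYP-D3(BJ)/def2-SVP.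

Next the shifts against the level of the geometry, the plain functional to begin with. The calculation gives this much: going from B3LYP-D3(BJ)/def2-SVP to B3LYP/def2-SVP//B3LYP-D3(BJ)/def2-SVP, in electronic energy in the gas phase, raises the barrier, counted from the separated molecules, by 7.2 kcal/mol. For the other functional with its own basis set, going from B3LYP-D3(BJ)/def2-SVP to M06-2X/def2-TZVP//B3LYP-D3(BJ)/def2-SVP, in electronic energy in the gas phase, raises the barrier, counted from the separated molecules, by 5.2 kcal/mol.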